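`C=[C:8]1[C:9](=O)[O:2][C@H:5]1C>>C=[C:8]=[CH:5]C.O=[C:9]=[O:2]` shows a four-membered lactone ring that carries an exocyclic methylene group, a ring carbonyl group and a methyl group; it comes apart into an allene and carbon dioxide. Two ring bonds break, C9-C8 and C5-O2, and the other two ring bonds are drawn single on the left and double on the right. In the calculation, the product end of the path is one complex in which the product molecules lie side by side.

The Wiberg bond orders (IAO basis, at B3LYP-D3(BJ)/def2-SVP) of the bonds that change, each at the reactant end of the path, at the transition state and at the product end: C9-C8 0.97, 0.57, 0.00; C5-O2 0.89, 0.14, 0.00; C5-C8 0.98, 1.28, 1.92; C9-O2 1.03, 1.52, 1.93.

C5-O2 joins the ring oxygen to the carbon that bears the methyl group, and C9-C8 joins the carbonyl carbon to the carbon that bears the methylene group; at the transition state C5-O2, which breaks, has gone through 84% of its change in bond order, the most among the bonds that form or break, and C9-C8, which breaks, through 42%, the least. The synchronicity at the transition state is 0.66: it is counted only over the bonds that form or break (C9-C8 and C5-O2), not over those that only change their order, and 1 would mean that all of them have gone through the same share of their change in bond order.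

The IAO charges on the labelled atoms, at B3LYP-D3(BJ)/def2-SVP, in e, again at the reactant end of the path, the transition state and the product end: C8 -0.07, -0.11, 0.01; C5 0.10, 0.12, -0.18; O2 -0.37, -0.53, -0.34; C9 0.51, 0.57, 0.68.

O2 is the ring oxygen, set between the carbonyl carbon and the methyl-bearing carbon, and it ends as one of the two oxygen atoms of carbon dioxide; O2 is more negative at the transition state than at either end of the path: by 0.16 e than at the reactant end, by 0.19 e than at the product end. Taken together, the labelled atoms bear more charge, whatever its sign, at the transition state than at either end of the path. Added up over the changing bonds that end at one atom, the Wiberg orders at the reactant end of the path, at the transition state and at the product end come to: O2 (C5-O2 and C9-O2): 1.92, 1.66, 1.93, lowest at the transition state. Of every 100 labelled atoms, in the steps computed for this set as this one was, that have two or more changing bonds and are more negative at the transition state than at either end of the path, the sum of these bonds' orders is lowest at the transition state, by 0.10 or more against both ends, in 95, neither lowest nor highest by that much in 5, and highest in 0; O2 is one of the 95 with the lowest sum at the transition state.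

For the cleavage of the lactone ring into the allene and carbon dioxide, through a saddle point whose reacting atoms form a ring of four, the computed path has a 49.5 kcal/mol barrier in electronic energy above the minimum at the reactant end of the path at ωB97M-V/def2-TZVP//B3LYP-D3(BJ)/def2-SVP in the gas phase.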